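`C[C:1]1(C)[C:7](=O)[O:8][C@@H:5]1c1ccoc1`

What does changing the group on C5 from 3-furyl to cyanomethyl do to the barrier for loss of carbon dioxide from the lactone ring?

The 3-furyl member is `C[C:1]1(C)[C:7](=O)[O:8][C@@H:5]1c1ccoc1` and the cyanomethyl member is `C[C:1]1(C)[C:7](=O)[O:8][C@@H:5]1CC#N`. Each is drawn as a four-membered ring holding one oxygen. In both, C1 bears two methyl groups, C7 is the carbonyl carbon, and O8 links C7 to C5. C5 bears one hydrogen and the group that varies. In the 3-furyl member a furan ring is bonded directly to C5; in the cyanomethyl member a methylene stands between C5 and the cyano group. The reaction as drawn for the 3-furyl member is `C[C:1]1(C)[C:7](=O)[O:8][C@@H:5]1c1ccoc1>>C[C:1](C)=[CH:5]c1ccoc1.O=[C:7]=[O:8]`. The cyanomethyl member breaks the same bonds. C1-C7 and C5-O8 break, C1-C5 rises to a double bond, and O8-C7 rises to a double bond in carbon dioxide. The changed group thus sits directly on a reacting atom, and the two methyl groups on C1 are common to both members.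

The forecaster reasoned that the group on C5 would be the lever on the barrier. It pictured positive charge building on C5 as that carbon lost its oxygen. It thought the furan ring could delocalize that charge and could conjugate with the forming double bond. It reasoned that the cyano group would destabilize that charge and would offer no conjugative help. The forecaster concluded that the 3-furyl member would have the lower barrier. It expected the gap to be moderated by the point of attachment on the furan ring and by the methylene next to the cyano group.

Barriers are counted from the reactant at its lowest located minimum; unless something else is named they are given in electronic energy, in the gas phase, at ωB97M-V/def2-TZVP//B3LYP-D3(BJ)/def2-SVP. The blind forecast that the 3-furyl member would have the lower barrier holds: the barrier in electronic energy above the reactant at its lowest located minimum at ωB97M-V/def2-TZVP//B3LYP-D3(BJ)/def2-SVP in the gas phase for the cyanomethyl member, 45.3 kcal/mol, is higher than that for the 3-furyl member, 39.4 kcal/mol. On the size of the difference, the blind forecast of 5.0 kcal/mol for the gap by which the 3-furyl member would lie below the other, both barriers taken in electronic energy above the reactant at its lowest located minimum at ωB97M-V/def2-TZVP//B3LYP-D3(BJ)/def2-SVP in the gas phase, came out 0.9 kcal/mol too small, which counts as a hit. Member against member, the barrier in electronic energy above the reactant at its lowest located minimum at ωB97M-V/def2-TZVP//B3LYP-D3(BJ)/def2-SVP in the gas phase of the cyanomethyl member lies 5.9 kcal/mol above that of the 3-furyl member.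

The group stands on C5. The next bond to ask about is C5-O8. By bond order is meant the Wiberg bond order in the IAO basis, at B3LYP-D3(BJ)/def2-SVP. In the optimised structures, C5-O8 at the transition state of the 3-furyl member, 2.24 Å, is longer than that bond at the transition state of the cyanomethyl member, 2.11 Å. In bond order, the share of its change in bond order that C5-O8 has made at the transition state of the 3-furyl member, 82%, is larger than that at the transition state of the cyanomethyl member, 76%.

The other breaking bond is C1-C7. For that bond, C1-C7 at the transition state of the 3-furyl member, 1.72 Å, is shorter than that bond at the transition state of the cyanomethyl member, 1.81 Å. Its bond order tells the same distance in another measure: the share of its change in bond order that C1-C7 has made at the transition state of the cyanomethyl member, 43%, is larger than that at the transition state of the 3-furyl member, 32%.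

Within each member the two breaking bonds can now be set side by side. At the transition state of the 3-furyl member, C5-O8 is further along than C1-C7. At the transition state of the cyanomethyl member, C5-O8 is further along than C1-C7. On the position along the path, the transition state is central in both members.

Each step ends in an alkene and carbon dioxide. Across the two sides, the reaction energy in electronic energy between the separate, relaxed molecules of the two sides at ωB97M-V/def2-TZVP//B3LYP-D3(BJ)/def2-SVP in the gas phase for the 3-furyl member, -9.3 kcal/mol, is lower than that for the cyanomethyl member, -8.2 kcal/mol. For comparison, the barrier in electronic energy above the reactant at its lowest located minimum at B3LYP-D3(BJ)/def2-SVP in the gas phase for the cyanomethyl member, 40.6 kcal/mol, is higher than that for the 3-furyl member, 32.6 kcal/mol.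

Which bond distance at the transition state goes with the barrier in this pair?

In this pair the lower barrier in electronic energy above the reactant at its lowest located minimum at ωB97M-V/def2-TZVP//B3LYP-D3(BJ)/def2-SVP in the gas phase goes with the longer C5-O8 distance at the transition state.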